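In `C[CH:2]=[O:9]` the carbonyl carbon C2 carries a methyl group and a hydrogen, and its oxygen is O9. In `[NH2:1][NH:7][OH:4]` N7 carries three groups: the hydroxyl group of O4 with its hydrogen H4, the hydrogen H7, and the amino group of N1. The products as drawn are `C[CH2:2][OH:9]` and `[NH2:1][N:7]=[O:4]`, and both hydrogens pass from one molecule to the other in the same step. C2-H7 forms, O9-H4 forms, N7-H7 breaks and O4-H4 breaks. C2-O9 drops to a single bond and N7-O4 rises to a double bond.

The saddle point and the minima on both sides were optimised at B3LYP-D3(BJ)/def2-SVP in the gas phase. At the saddle point, six of the seven named atoms form a ring, with N1 outside it. How high is the barrier for this transfer? What does each further level give for that barrier and for the reaction energy? The discussion stays with this one saddle point.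

Energies are given in electronic energy at B3LYP-D3(BJ)/def2-SVP in the gas phase, unless something else is named, and a barrier is counted from the separated molecules. For the step itself, the calculation gives a barrier of 20.4 kcal/mol in electronic energy above the separated molecules at B3LYP-D3(BJ)/def2-SVP in the gas phase. Between the two sides it finds a -8.8 kcal/mol reaction energy in electronic energy between the separate, relaxed molecules of the two sides at B3LYP-D3(BJ)/def2-SVP in the gas phase.

Each further level is a single point on these optimised structures. The next level to examine has the basis set of the geometry's own level. This single point yields a barrier of 24.4 kcal/mol in electronic energy above the separated molecules at B3LYP/def2-SVP//B3LYP-D3(BJ)/def2-SVP in the gas phase. For the two sides it comes to a -8.7 kcal/mol reaction energy in electronic energy between the separate, relaxed molecules of the two sides at B3LYP/def2-SVP//B3LYP-D3(BJ)/def2-SVP in the gas phase. Set against B3LYP-D3(BJ)/def2-SVP, B3LYP/def2-SVP//B3LYP-D3(BJ)/def2-SVP raises the barrier, counted from the separated molecules, by 4.1 kcal/mol, both in electronic energy in the gas phase.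

A different functional and a different basis set enter with the level after it. Here the calculation arrives at a barrier of 31.6 kcal/mol in electronic energy above the separated molecules at M06-2X/def2-TZVP//B3LYP-D3(BJ)/def2-SVP in the gas phase. The two sides are separated by a -6.1 kcal/mol reaction energy in electronic energy between the separate, relaxed molecules of the two sides at M06-2X/def2-TZVP//B3LYP-D3(BJ)/def2-SVP in the gas phase. Set against B3LYP-D3(BJ)/def2-SVP, M06-2X/def2-TZVP//B3LYP-D3(BJ)/def2-SVP raises the barrier, counted from the separated molecules, by 11.2 kcal/mol, both in electronic energy in the gas phase.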